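Start with what the drawing gives you, and read the whole step as drawn: `[CH2:9]=[CH:7][CH:6]=[CH2:4].COC(=O)[C:8](SC)=[CH2:2]>>COC(=O)[C@:8]1(SC)[CH2:4][CH:6]=[CH:7][CH2:9][CH2:2]1`. What sits on the reacting atoms? On `[CH2:2]=[C:8](SC)C(=O)OC`, C8 carries two groups, an ester group and a methylthio group, and C8 is double-bonded to C2, a methylene end with neither group on it. On the diene `[CH2:9]=[CH:7][CH:6]=[CH2:4]`, C4 and C9 are the methylene ends, and next to them stand the two inner carbons, C6 and C7, each with one hydrogen.

Which bonds change? C9-C2 forms and C4-C8 forms, and a six-membered ring closes in the product. C2-C8 drops to a single bond, C9-C7 and C6-C4 each drop to a single bond, and C7-C6 rises to a double bond. The step drawn here, read from left to right, is a Diels-Alder reaction.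

Where was the saddle point found? It was optimised at B3LYP-D3(BJ)/def2-SVP in gas phase, and so were the minima on both sides. There the reacting atoms of the transition state form a ring of six atoms, and its shape is exo, with the ester carbonyl group s-cis to the C2-C8 double bond. Every other level you meet today is a single point on those geometries.

So what is open? How high is the barrier at each level, and what does each level do to the number? Here the level is B3LYP-D3(BJ)/def2-SVP in the gas phase, energies are told in electronic energy and a barrier is measured from the separated molecules, save where something else is named.

Take the shifts before the barriers, and keep the geometry's own level as your reference. Set against B3LYP-D3(BJ)/def2-SVP, B3LYP/6-31G(d)//B3LYP-D3(BJ)/def2-SVP raises the barrier, counted from the separated molecules, by 11.1 kcal/mol; both barriers are in electronic energy in the gas phase. What does the next level do? Set against B3LYP-D3(BJ)/def2-SVP, M06-2X/6-311+G(d,p)//B3LYP-D3(BJ)/def2-SVP raises the barrier, counted from the separated molecules, by 5.5 kcal/mol; both barriers are in electronic energy in the gas phase. The last two levels have names that open alike, so you can take them as a pair. Set against B3LYP-D3(BJ)/def2-SVP, ωB97M-V/def2-TZVP//B3LYP-D3(BJ)/def2-SVP raises the barrier, counted from the separated molecules, by 8.8 kcal/mol; both barriers are in electronic energy in the gas phase. And its partner? Set against B3LYP-D3(BJ)/def2-SVP, ωB97X-D/6-311+G(d,p)//B3LYP-D3(BJ)/def2-SVP raises the barrier, counted from the separated molecules, by 7.1 kcal/mol; both barriers are in electronic energy in the gas phase.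

Now for the barriers themselves, with the levels in the same order. On the geometries optimised at B3LYP-D3(BJ)/def2-SVP, the saddle point's and those of the minima on both sides, the barrier in electronic energy above the separated molecules in the gas phase comes to 8.2 kcal/mol at B3LYP-D3(BJ)/def2-SVP, 19.3 kcal/mol at B3LYP/6-31G(d), 13.7 kcal/mol at M06-2X/6-311+G(d,p), 17.0 kcal/mol at ωB97M-V/def2-TZVP and 15.3 kcal/mol at ωB97X-D/6-311+G(d,p).

What about the two ends of the path, the reactants and the product? Go through the levels once more, beginning with the geometry's own. The calculation gives a reaction energy of -47.9 kcal/mol at B3LYP-D3(BJ)/def2-SVP in the gas phase, in electronic energy, between the separate, relaxed molecules of the two sides. Next comes a reaction energy of -37.1 kcal/mol at B3LYP/6-31G(d)//B3LYP-D3(BJ)/def2-SVP in the gas phase, in electronic energy, between the separate, relaxed molecules of the two sides. After that you have a reaction energy of -48.7 kcal/mol at M06-2X/6-311+G(d,p)//B3LYP-D3(BJ)/def2-SVP in the gas phase, in electronic energy, between the separate, relaxed molecules of the two sides. The pair remains, opening with a reaction energy of -48.3 kcal/mol at ωB97M-V/def2-TZVP//B3LYP-D3(BJ)/def2-SVP in the gas phase, in electronic energy, between the separate, relaxed molecules of the two sides. Its partner gives a reaction energy of -49.1 kcal/mol at ωB97X-D/6-311+G(d,p)//B3LYP-D3(BJ)/def2-SVP in the gas phase, in electronic energy, between the separate, relaxed molecules of the two sides.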